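`C[C:7](=[O:1])/[CH:2]=[CH:8]\[O:5][C:3](=O)c1ccc(F)cc1>>C/[C:7]([O:1][C:3](=O)c1ccc(F)cc1)=[CH:2]/[CH:8]=[O:5]`

`C[C:7](=[O:1])/[CH:2]=[CH:8]\[O:5][CH:3]=O>>C/[C:7]([O:1][CH:3]=O)=[CH:2]/[CH:8]=[O:5]`

Each of the two reactions drawn here, read from left to right, is a 1,5-shift of an acyl group between the two oxygens of an enol ester of a 1,3-dicarbonyl compound.

Both reactions share one frame and the same bond changes. Each reactant is a methyl ketone: C7 bears the methyl group, is double-bonded to O1 and is joined to C2, and C2 is double-bonded to C8. C8 carries O5, the ester oxygen bonded to the acyl carbon C3, which holds a carbonyl oxygen of its own. In each reaction O1-C3 forms and O5-C3 breaks. Along the chain between these two oxygens the drawn bonds change as well: C7-C2 rises to a double bond, C8-O5 rises to a double bond, O1-C7 drops to a single bond and C2-C8 drops to a single bond.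

The one group that is changed stands directly on C3, the carbon that exchanges one oxygen partner for the other. In the hydrogen member that group is a hydrogen atom and the reactant is a formate ester. In the 4-fluorophenyl member it is a benzene ring joined to C3, with the fluorine on the ring carbon opposite that junction, and the reactant is a benzoate ester. Neither group belongs to the five-atom chain from O1 to O5. In each product C7 keeps its methyl group and is double-bonded to C2, O1 links C7 to the acyl carbon C3, and C8 with O5 forms an aldehyde group.

No lower barrier is named where the two lie within 1.0 kcal/mol; the two barriers have the same kind of zero: the reactant at its lowest located minimum; every barrier below is computed at B3LYP-D3(BJ)/def2-SVP in the gas phase; both kinds of energy rest on the geometries computed at B3LYP-D3(BJ)/def2-SVP, and the harmonic frequencies are computed there too; a zero-point-corrected energy holds the electronic energy and the zero-point energy of the harmonic vibrations.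

The 4-fluorophenyl member comes to a barrier of 19.7 kcal/mol in electronic energy, the hydrogen member to one of 14.5 kcal/mol: the two lie 5.2 kcal/mol apart, and the hydrogen member has the lower barrier.

For the 4-fluorophenyl member the barrier in the zero-point-corrected energy is 18.6 kcal/mol, for the hydrogen member it is 14.0 kcal/mol: the hydrogen member has the lower barrier, by 4.6 kcal/mol.

Going from electronic energy to the zero-point-corrected energy, the barrier of the 4-fluorophenyl member moves by -1.1 kcal/mol, that of the hydrogen member by -0.5 kcal/mol; with its sign, as the hydrogen member's barrier less the 4-fluorophenyl member's, the gap reads -5.2 kcal/mol and then -4.6 kcal/mol: a move of 0.6 kcal/mol.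

Among 311 counted pairs that 235 reactions of the class form, the sizes of the moves have these medians: 0.6 kcal/mol for a barrier, 0.2 kcal/mol for a gap; for eight of ten gaps the move is 0.3 kcal/mol or less; where the gap is called in electronic energy, in 175 pairs, the order holds in the zero-point-corrected energy in 168, turns in none and is too close to call in 7; the count takes in this pair too.

With a further pair of the class in view, the gap in the zero-point-corrected energy is usually found within 0.3 kcal/mol of the gap in electronic energy; a barrier by itself moves by 0.6 kcal/mol in the median, at least twice as far as a gap (0.2 kcal/mol); none of these numbers says how accurate the harmonic treatment is.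

This pair's gap moves by 0.6 kcal/mol, beyond the allowance of 0.3 kcal/mol; the order of the two holds, with the hydrogen member the lower in electronic energy as in the zero-point-corrected energy.

How often such an estimate holds was counted on some computed cases of the class; for further cases it may hold less often.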